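Look at the groups around the reacting atoms in this reaction: `C[C:1](C)([CH2:9]C1CCC1)[N+:4](=[O:7])[O-:6]>>C[C:1](C)=[CH:9]C1CCC1.[N:4](=[O:7])[OH:6]`. The step drawn here, read from left to right, is a five-centre loss of nitrous acid from a nitroalkane. What does C1 carry? It has two methyl groups, the nitro group through N4, and C9, with no hydrogen of its own. And its neighbour? C9 is a methylene carbon: it holds H9, another hydrogen and a cyclobutyl group. Inside the nitro group, N4 bears a formal plus charge, O6 is singly bonded with a formal minus charge, and O7 is doubly bonded to N4. You can see that H9 stands on the carbon next to the one that carries the nitro group. Which bonds must change? The H9-C9 bond breaks, and H9 ends up on oxygen, where the new bond H9-O6 forms. The C1-N4 bond breaks as well, and C9-C1 rises to a double bond. What comes out? One product is the alkene `C[C:1](C)=[CH:9]C1CCC1`, with C9-C1 as its double bond. The other is nitrous acid, `[O:7]=[N:4][OH:6]`, where O6 now bears the former H9 and neither N4 nor O6 has a formal charge. Both barriers are electronic energies in the gas phase, counted from the reactant at its lowest located minimum, on geometries from B3LYP-D3(BJ)/def2-SVP. 42.0 kcal/mol at B3LYP/def2-SVP, 43.2 kcal/mol at B3LYP-D3(BJ)/def2-SVP: this step's barrier moves by +1.2 kcal/mol between the two. In its class the 94 steps computed alike have a median move of +0.4 kcal/mol; eight of ten moves range from -0.3 kcal/mol to +1.1 kcal/mol: this step lies over the upper end of that span. In the median the class hardly moves, by +0.4 kcal/mol: what matters is the allowance; the class's median added to the barrier at B3LYP/def2-SVP estimates the barrier at B3LYP-D3(BJ)/def2-SVP for a next step computed alike, 0.7 kcal/mol being the allowance: it held in eight of ten or more of these steps. The bare distance between this step's two barriers is 1.2 kcal/mol; counting the median in, the sum is 42.4 kcal/mol, the distance 0.8 kcal/mol: outside the allowance. This step is not among the 94 steps counted.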